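A: Take the reactant, `[H]/N=[C:4](/N)[NH:9][N:3]=[CH2:8]`. C4 carries an amino group and an imino group and is bonded to N9. N9 bears one hydrogen and is bonded to N3. N3 is doubly bonded to the methylene carbon C8.

B: And the product?

A: It is `[H]/N=[C:4](/N)[N+:3](=[CH2:8])[NH-:9]`. The amino and imino groups still sit on C4. The nitrogen-nitrogen bond is drawn in both structures. N3 bears a formal positive charge in the product and N9 a formal negative one.

B: Which bonds change, then?

A: C4-N3 forms. N9-C4 breaks. The reacting atoms C4, N9 and N3 make a ring of three atoms at the transition state.

B: What would one anticipate from the drawings alone?

A: A forecaster who saw only the structures pictured C4 bridging the two nitrogens in a tight three-membered arrangement. The forecaster reasoned that separating charge without a medium is costly, so that the product should lie above the reactant. It reasoned that the old bond would therefore be the more changed of the two at the saddle point. It expected both bonds to C4 to be stretched, with the breaking one the longer.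

B: And for the height of the barrier?

A: The forecaster thought that the amino-type groups on C4 could help support a partial positive character there. The forecaster argued that lost conjugation in the amidine unit, the three-centre arrangement and the charge separation should nonetheless make the step costly.

B: Now the geometry. How long are the two bonds to C4?

A: By the calculation, C4-N3 at the transition state, 1.83 Å, is shorter than N9-C4, 1.97 Å. For the forming bond, the blind forecast of 1.80 Å for C4-N3 at the transition state came out 0.03 Å too short, which counts as a hit. For the breaking bond, the forecast of 1.85 Å for N9-C4 came out 0.12 Å too short, which counts as a hit.

B: Lengths are one thing. What do you use to say how far each bond has changed?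

A: Bond orders, and the bond orders are of Wiberg's kind, in the IAO basis and the charges are IAO charges, at B3LYP-D3(BJ)/def2-SVP on the data set's geometries. The calculation gives C4-N3 with a bond order of 0.41 at the transition state and N9-C4 with a bond order of 0.33. On how far each has come: C4-N3 has made 46% of its change in bond order, and N9-C4 has made 69% of its change in bond order.

B: And the forecast on that comparison?

A: On the two bonds, the blind forecast that N9-C4 would be further along than C4-N3 at the transition state holds: at the transition state, N9-C4 is further along than C4-N3.

B: Where does that place the saddle point between the two sides?

A: By the calculation, on average the two forming and breaking bonds stand at 57% of their change in bond order at the transition state, and the saddle point is central.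

B: The product is drawn with formal charges on the two nitrogens. How is charge spread over the three-membered ring at the saddle point?

A: The calculation finds N3 with a charge of -0.02 e at the transition state, C4 with a charge of 0.41 e and N9 with a charge of -0.43 e.

B: C8-N3 is drawn double on both sides. Does it stay untouched?

A: The calculation gives C8-N3 with a bond order of 1.65.

B: Then the energies. What is the convention?

A: Here barriers are counted from the reactant as the data set optimised it on its own; unless something else is named they are given in electronic energy, in the gas phase, at B3LYP-D3/TZVP. The energies are the RGD1 data set's own, at B3LYP-D3/TZVP; the set assigned the saddle point to this reaction with a trained classifier and reports no path followed from it at a DFT level; bond orders and charges are ours, at B3LYP-D3(BJ)/def2-SVP on the data set's geometries.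

B: How high is the barrier?

A: The calculation gives a barrier of 66.9 kcal/mol in electronic energy at B3LYP-D3/TZVP in the gas phase (above the reactant as the data set optimised it on its own). On the height of the barrier, the blind forecast of 48.0 kcal/mol for the barrier in electronic energy at B3LYP-D3/TZVP in the gas phase (above the reactant as the data set optimised it on its own) came out 18.9 kcal/mol too low.

B: How do the two sides compare?

A: The calculation gives a reaction energy of 26.0 kcal/mol in electronic energy at B3LYP-D3/TZVP in the gas phase (between the molecules of the two sides, each as the data set optimised it on its own).

B: And the way back?

A: For the back reaction the calculation gives a reverse barrier of 40.9 kcal/mol in electronic energy at B3LYP-D3/TZVP in the gas phase (above the product as the data set optimised it on its own).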